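`C[Si](C)(C)O[C@@H:3]1[CH2:2][O:6][C:5]1=O`

The bonds to be broken, C3-C2 and O6-C5, and the bonds to be raised in order, C3-C5 and C2-O6, all lie in the one ring on the left of `C[Si](C)(C)O[C@@H:3]1[CH2:2][O:6][C:5]1=O>>C[Si](C)(C)O[CH:3]=[C:5]=O.[CH2:2]=[O:6]`. The step drawn here, read from left to right, is a [2+2] cycloreversion of a beta-lactone to a ketene and a carbonyl compound.

The reactant, `C[Si](C)(C)O[C@@H:3]1[CH2:2][O:6][C:5]1=O`, is a beta-lactone: a four-membered ring of three carbons and one oxygen, closed through an ester linkage. Going round the ring from the substituted carbon, C3 is joined to C2, C2 to O6, O6 to C5, and C5 back to C3. C5 is the carbonyl carbon; its exocyclic oxygen carries no label and stays doubly bonded to C5 on both sides of the arrow. O6 is the ring oxygen, linking the carbonyl carbon to the methylene carbon. C2 is that methylene carbon, with two hydrogens and no other substituent. C3 holds one hydrogen and a trimethylsilyloxy group, attached through its oxygen, and it is the one stereocentre drawn in the reactant. The silicon stands one atom away from C3 and carries three methyl groups. The silyloxy group thus sits on a ring carbon that is bonded to both the carbonyl carbon and the methylene carbon.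

C3-C2 breaks, and O6-C5 breaks. With these two bonds gone, the ring opens into two separate molecules. C3-C5 rises to a double bond, and C2-O6 rises to a double bond. The fragment with C3 and C5 is `C[Si](C)(C)O[CH:3]=[C:5]=O`, a ketene in which C3 keeps its hydrogen and its silyloxy group and C5 keeps its exocyclic oxygen. The fragment with C2 and O6 is `[CH2:2]=[O:6]`, formaldehyde, in which C2 keeps its two hydrogens. C3 is a stereocentre no longer in the ketene. The silyloxy group takes part in none of the changing bonds: its link to C3 and its link to silicon stand unchanged as drawn. Neither side of the arrow carries a formal charge.

A bond's progress is the share made of its change in Wiberg bond order from end to end of the path; the energies, electronic, in the gas phase, at B3LYP-D3(BJ)/def2-SVP, count from the minimum at the reactant end of the path. 53.7 kcal/mol is the barrier, +42.6 kcal/mol the reaction energy. The saddle point has C3-C2 at 2.51 Å (bond order 0.20) and O6-C5 at 1.89 Å (bond order 0.35). 74%: so far, on the mean, the two breaking bonds have come at the saddle point; over 143 steps of the class, computed alike, the median is 62%, and the middle eight tenths run from 55% to 68%: this step lies over the upper end of that span. Cut in two at their median reaction energy, +25.4 kcal/mol, these steps part so: the less uphill half has its saddle points at a median of 57%, the other half at 65%: in this class the bonds have come less far at the saddle points of the less uphill steps; this step is of the more uphill half. Beside two other classes computed alike, from the most downhill on, each with its median reaction energy and the median of how far the bonds have come at its saddle points: a 1,3-dipolar cycloaddition of a diazo compound to an alkyne, 233 steps: -44.0 kcal/mol, 27%; a Claisen-type [3,3]-sigmatropic rearrangement of an allyl vinyl or allyl aryl ether, sulfide or amine, 2,117 steps: -16.3 kcal/mol, 44%; this step's class, 143 steps: +25.4 kcal/mol, 62%. Eight of ten or more of the steps of this step's class keep within 7 points of its median; allow for as much on a next step of the class; less far the less uphill that next step is.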